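The bonds in play in `O=[C:5]=[CH:7]Cl.N#Cc1cccc([CH:8]=[O:2])c1>>N#Cc1cccc([C@@H:8]2[C@H:7](Cl)[C:5](=O)[O:2]2)c1` are C7-C8 and C5-O2, which form, and C7-C5 and C8-O2, which each drop to a single bond. The step drawn here, read from left to right, is a [2+2] cycloaddition of a ketene with a carbonyl compound to a beta-lactone.

The ketene here, `O=[C:5]=[CH:7]Cl`, is chloroketene. C5 is its central carbon, with two double bonds: one to C7 and one to the oxygen that carries no label. That second double bond stands on neither list of changes, and the oxygen stays on C5 from start to finish. C7 is the other end of the ketene and carries one hydrogen and one chlorine, and these two substituents also stay where they are.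

The carbonyl compound, `N#Cc1cccc([CH:8]=[O:2])c1`, is an aldehyde. C8 is the aldehyde carbon, double-bonded to O2 and carrying one hydrogen and a benzene ring. That ring has a cyano group meta to the carbon that bears C8, and neither the ring nor the cyano group is touched by the bond changes.

Four atoms do the work, then: C5 and C7 from the ketene, C8 and O2 from the aldehyde. The pairing is carbon to carbon at C7 and C8, and carbon to oxygen at C5 and O2, with each molecule contributing one double bond.

The product, `N#Cc1cccc([C@@H:8]2[C@H:7](Cl)[C:5](=O)[O:2]2)c1`, has a new four-membered ring made of C8, C7, C5 and O2. C5 is now a lactone carbonyl carbon, C7 bears chlorine and hydrogen, C8 bears the cyanophenyl group and hydrogen, and C7 and C8 are both drawn as stereocentres.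

Electronic energies in the gas phase, barriers from the separated molecules; both levels on geometries from B3LYP-D3(BJ)/def2-SVP. -0.2 kcal/mol: by so much this step's barrier moves from M06-2X/def2-TZVP, 19.0 kcal/mol, to ωB97M-V/def2-TZVP, 18.8 kcal/mol. Of its class 357 steps are computed alike: for them that move has a median of -0.9 kcal/mol, and eight of ten lie between -1.3 kcal/mol and 0.0 kcal/mol: this step lies inside that span. A next step of this class computed alike: its barrier at M06-2X/def2-TZVP plus the class's median, give or take 0.9 kcal/mol, is what to expect at ωB97M-V/def2-TZVP: it held in eight of ten or more of these steps. Tried on this step: 18.1 kcal/mol expected, 18.8 kcal/mol found at ωB97M-V/def2-TZVP: off by 0.7 kcal/mol, inside the allowance.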